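Let us start with what is drawn on the board. The diene is `C[C:9]1=[CH:8]C[CH:7]=[CH:4]1`, a five-membered ring with a methylene bridge between C8 and C7. The methyl group sits on C9, next to the reacting end C8, and C4 carries only hydrogen. The partner is `N#C/[CH:1]=[CH:2]/C#N`, where C1 and C2 each carry one cyano group, placed trans across the double bond. In the product `C[C:9]1=[CH:4][C@@H:7]2C[C@H:8]1[C@@H:1](C#N)[C@@H:2]2C#N` we see that C8-C1 forms and C7-C2 forms. C8-C9 drops to a single bond, C4-C7 drops to a single bond, C1-C2 drops to a single bond, and C9-C4 rises to a double bond. The reacting atoms make a ring of six at the transition state.

What would one say before seeing any energy? The forecaster reasoned that the two cyano groups pull electrons by conjugation and bring down the empty orbital of the alkene. It thought that a cyclic diene has its ends already locked cis, so no conformational price should be due. The methyl group was thought to be a weak donor that would push the filled diene orbital up a touch. A low climb was therefore expected. For the reaction energy, the forecaster argued that trading two pi bonds for two sigma bonds should release a lot of energy, and that the bicyclic skeleton and the lost conjugation would take some of it back.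

Now we need a convention: energies are given in electronic energy at ωB97M-V/def2-TZVP//B3LYP-D3(BJ)/def2-SVP in the gas phase, unless something else is named, and a barrier is counted from the separated molecules. For this saddle point we get a barrier in electronic energy above the separated molecules at ωB97M-V/def2-TZVP//B3LYP-D3(BJ)/def2-SVP in the gas phase that comes to 9.1 kcal/mol. The blind forecast of 11.0 kcal/mol for the barrier in electronic energy above the separated molecules at ωB97M-V/def2-TZVP//B3LYP-D3(BJ)/def2-SVP in the gas phase was 1.9 kcal/mol too high, which counts as a hit. On the other side of the hill we find a reaction energy in electronic energy between the separate, relaxed molecules of the two sides at ωB97M-V/def2-TZVP//B3LYP-D3(BJ)/def2-SVP in the gas phase that comes to -35.0 kcal/mol. As for that quantity, the blind forecast of -35.0 kcal/mol for the reaction energy in electronic energy between the separate, relaxed molecules of the two sides at ωB97M-V/def2-TZVP//B3LYP-D3(BJ)/def2-SVP in the gas phase was exactly right, which counts as a hit.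

From where do we count? If we let the two partners meet, the same saddle point has a barrier in electronic energy above the complex of the two partners at ωB97M-V/def2-TZVP//B3LYP-D3(BJ)/def2-SVP in the gas phase that comes to 15.7 kcal/mol. At the level of the geometries, counted from the complex of the two partners the barrier in electronic energy at B3LYP-D3(BJ)/def2-SVP in the gas phase is 8.7 kcal/mol higher than counted from the separated molecules. The depth of the complex is no sharp number here: in a double-zeta basis close partners borrow each other's basis functions, and that lowers both the complex and the transition state by a few kcal/mol against the separated molecules.

Next we change the level and leave the geometries alone: keeping the structures of the saddle point and of the minima on both sides as B3LYP-D3(BJ)/def2-SVP gave them, the barrier in electronic energy above the separated molecules in the gas phase is 4.7 kcal/mol at B3LYP-D3(BJ)/def2-SVP, 7.8 kcal/mol at B3LYP-D3(BJ)/def2-TZVP, 1.7 kcal/mol at PBE0-D3(BJ)/def2-SVP, 8.0 kcal/mol at ωB97X-D/def2-SVP and 9.1 kcal/mol at ωB97M-V/def2-TZVP. Finally the medium, with acetonitrile as our example: going from the gas phase to a conductor-like polarizable continuum model of acetonitrile at B3LYP-D3(BJ)/def2-SVP, in electronic energy, lowers the barrier, counted from the separated molecules, by 1.2 kcal/mol, whereas going from the gas phase to the SMD (solvation model based on density) continuum model of acetonitrile at B3LYP-D3(BJ)/def2-SVP, in electronic energy, moves the barrier, counted from the separated molecules, by 0.1 kcal/mol, which counts as about the same.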